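`C/[CH:8]=[CH:9]/[CH:6]=[CH2:5].CC1(C)CC(C)(C)[C:1]1=[S:7]`

Which bonds have to be made and which broken, if C8 is to bond to C1 and C5 to S7? The step as drawn is `C/[CH:8]=[CH:9]/[CH:6]=[CH2:5].CC1(C)CC(C)(C)[C:1]1=[S:7]>>CC1(C)CC(C)(C)[C:1]12[C@H:8](C)[CH:9]=[CH:6][CH2:5][S:7]2`.

As drawn, from left to right, this step is a hetero-Diels-Alder reaction of a diene with a thiocarbonyl compound.

Which molecules stand on the two sides? On the left, `C=C/C=C/C` is an open chain of five carbons, with two carbon-carbon double bonds separated by one single bond. Beside it, `CC1(C)CC(C)(C)C1=S` is a four-membered carbon ring with four methyl groups and a carbon-sulfur double bond that points out of the ring. On the right stands a single molecule, `C[C@@H]1C=CCSC12C(C)(C)CC2(C)C`, with two rings that share one carbon atom: a six-membered ring holding one sulfur atom, and a four-membered carbon ring.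

Which bonds are new, and which are gone? Two bonds form, C8-C1 and C5-S7, and no bond breaks outright as drawn. C1-S7 drops to a single bond, as do C8-C9 and C6-C5. C9-C6 rises to a double bond.

What sits at the reacting atoms? C8 carries a methyl group and one hydrogen, and C5 is a methylene end. S7 carries nothing beyond its bond to C1. Each ring carbon flanking C1 bears two methyl groups. In the product, C8 is a stereocentre, drawn in one configuration.

A single level serves throughout, B3LYP-D3(BJ)/def2-SVP in the gas phase, for geometries and harmonic frequencies too; in this class two molecules become one; for both reaction energies the reactant side's energy is taken off the product side's: a difference between the separate, relaxed molecules of the two sides; each species counts as an ideal gas at 1 atm, 298.15 K; what is called the entropy term is minus the temperature times the change of entropy: plus where entropy is lost, minus where it is gained. This step's reaction energy is -20.3 kcal/mol in electronic energy and -0.2 kcal/mol in free energy: a correction of +20.1 kcal/mol. By itself the entropy term is +16.8 kcal/mol: of two molecules' translation and rotation only one molecule's is left in the product; the remaining +3.3 kcal/mol of the correction comes from zero-point energy and thermal enthalpy. Over 30,148 computed steps of every class in which two molecules become one (up to 28 non-hydrogen atoms), the corrections have their median at +18.1 kcal/mol; +16.0 kcal/mol to +19.8 kcal/mol holds four in five; where no class is known, the rule by the count of molecules serves: add 18.1 kcal/mol to the electronic reaction energy and keep a margin of 2.1 kcal/mol. The margin is too narrow for some kinds of joining, though, whose correction is only about 15 kcal/mol. In this class by itself 160 steps are counted: a median correction of +17.9 kcal/mol, with four in five from +16.9 kcal/mol to +18.9 kcal/mol; this step's own correction lies over that range. The class's rule gives a further step's reaction energy in free energy as its electronic reaction energy plus 17.9 kcal/mol, and its margin is 1.0 kcal/mol (how far that range reaches from its median: at least four in five of the counted steps stay within that margin); such a margin covers the correction alone and says nothing of how accurate either reaction energy is. For this step the estimate by the count of molecules is -2.2 kcal/mol, the computed value -0.2 kcal/mol: 2.0 kcal/mol away, inside the count's margin of 2.1 kcal/mol. The class's rule yields -20.3 kcal/mol plus 17.9 kcal/mol, that is -2.4 kcal/mol, and leaves 2.2 kcal/mol to the computed -0.2 kcal/mol: outside the class's margin of 1.0 kcal/mol; the nearer estimate is the one by the count of molecules.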